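Which bonds have to be made and broken in `C=C/[CH:1]=[C:4](c1ccc(Br)cc1)\[CH:7]=[CH:9]/[CH3:3]>>C=C[CH2:1]/[C:4](c1ccc(Br)cc1)=[CH:7]\[CH:9]=[CH2:3]`? H3-C1 is the bond to be made and H3-C3 the bond to be broken. Four carbon-carbon bonds remain to be read. C3-C9 rises to a double bond, and C7-C4 rises to a double bond. C9-C7 drops to a single bond, and C4-C1 drops to a single bond. H3 leaves C3, a methyl carbon on the left of the drawing, and arrives on C1, which carries a vinyl group on both sides of the arrow. C3 and C1 are linked through C9, C7 and C4, and the bromophenyl ring stands on C4 on both sides. The step drawn here, read from left to right, is a [1,5]-sigmatropic hydrogen shift.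

All of that comes from the drawing, and the drawing carries no height. Three things have to be known. How high does the saddle point stand above the reactant? What does each other level give for that same saddle point? And by how much, and in which direction, does each of those numbers differ from the one at the geometry's own level?

The saddle point and the minima on both sides were optimised at B3LYP-D3(BJ)/def2-SVP in the gas phase, and every other level below is a single point on those geometries. One convention has to be fixed here: unless something else is named, an energy here is an electronic energy at B3LYP-D3(BJ)/def2-SVP in the gas phase, and a barrier is counted from the reactant at its lowest located minimum. The calculation finds a 37.5 kcal/mol barrier in electronic energy above the reactant at its lowest located minimum at B3LYP-D3(BJ)/def2-SVP in the gas phase for this step.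

That is a barrier at one level, and a sceptic asks for the others. Stripped of the dispersion term, the same geometries show a 38.8 kcal/mol barrier in electronic energy above the reactant at its lowest located minimum at B3LYP/def2-SVP//B3LYP-D3(BJ)/def2-SVP in the gas phase. Next on those geometries comes a 40.3 kcal/mol barrier in electronic energy above the reactant at its lowest located minimum at B3LYP/6-31G(d)//B3LYP-D3(BJ)/def2-SVP in the gas phase. Last on those geometries comes a 40.3 kcal/mol barrier in electronic energy above the reactant at its lowest located minimum at ωB97X-D/def2-TZVP//B3LYP-D3(BJ)/def2-SVP in the gas phase.

What separates the two sides of the drawing, level by level? The geometry's own level yields a reaction energy of 5.7 kcal/mol in electronic energy between the separate, relaxed molecules of the two sides at B3LYP-D3(BJ)/def2-SVP in the gas phase. Stripped of the dispersion term, the same geometries yield a reaction energy of 5.0 kcal/mol in electronic energy between the separate, relaxed molecules of the two sides at B3LYP/def2-SVP//B3LYP-D3(BJ)/def2-SVP in the gas phase. Next on those geometries comes a reaction energy of 5.7 kcal/mol in electronic energy between the separate, relaxed molecules of the two sides at B3LYP/6-31G(d)//B3LYP-D3(BJ)/def2-SVP in the gas phase. Last on those geometries comes a reaction energy of 4.6 kcal/mol in electronic energy between the separate, relaxed molecules of the two sides at ωB97X-D/def2-TZVP//B3LYP-D3(BJ)/def2-SVP in the gas phase.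

Now the third question, on the barriers again, taken in the same order. For the dispersion term, at B3LYP-D3(BJ)/def2-SVP, in electronic energy, the D3(BJ) dispersion term lowers the barrier, counted from the reactant at its lowest located minimum, by 1.3 kcal/mol. Next, set against B3LYP-D3(BJ)/def2-SVP, B3LYP/6-31G(d)//B3LYP-D3(BJ)/def2-SVP raises the barrier, counted from the reactant at its lowest located minimum, by 2.8 kcal/mol, both in electronic energy in the gas phase. And last, set against B3LYP-D3(BJ)/def2-SVP, ωB97X-D/def2-TZVP//B3LYP-D3(BJ)/def2-SVP raises the barrier, counted from the reactant at its lowest located minimum, by 2.9 kcal/mol, both in electronic energy in the gas phase.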